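The trifluoroacetyl member: `CS[C:1](=[S:8])[O:7][c:9]1ccccc1C(=O)C(F)(F)F>>CS[C:1]([S:8][c:9]1ccccc1C(=O)C(F)(F)F)=[O:7]`. The methoxy member: `COc1cccc[c:9]1[O:7][C:1](SC)=[S:8]>>COc1cccc[c:9]1[S:8][C:1](SC)=[O:7]`.

Taken from left to right as drawn, each of the two reactions is a 1,3 shift of an aryl group from oxygen to sulfur in O-aryl thiono compounds.

One group separates the two members: the trifluoroacetyl member carries a trifluoroacetyl group on the aromatic ring at the position where the methoxy member carries a methoxy group. On the left-hand side of each reaction stands a thiono compound: C1 bears a double bond to S8 and a single bond to O7, and O7 is joined to the ring at C9. On the right-hand side stands its isomer, in which C1 bears a double bond to O7 and a single bond to S8, and S8 is joined to the ring at C9. The changes of bonds are the same for both members. The right-hand side has the new C9-S8 bond, and the C9-O7 bond of the left-hand side is lost. At C1, O7-C1 rises to a double bond and C1-S8 drops to a single bond. The varied group stands on none of the atoms C1, O7, S8 and C9: on both sides of each reaction it is bonded to the ring carbon next to C9. In the trifluoroacetyl member that ring carbon bears the carbonyl carbon of the group, and in the methoxy member it bears the oxygen of the group. Counted from that ring carbon, C9 lies one bond off, O7 on the left-hand side and S8 on the right-hand side lie two bonds off, and C1 lies three bonds off.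

Lower means further towards the negative; at 1.0 kcal/mol or less apart, two reaction energies are too close to call; right-hand side less left-hand side, taken between the reactant and the product, each at its lowest located minimum: that is either member's reaction energy; at neither level is a structure relaxed again: reactants and products stand as optimised at B3LYP-D3(BJ)/def2-SVP; neither the kind of energy nor the medium changes: each number is an electronic reaction energy in the gas phase.

The reaction energies at B3LYP-D3(BJ)/def2-SVP are -11.9 kcal/mol (the trifluoroacetyl member) and -14.3 kcal/mol (the methoxy member): a difference of 2.4 kcal/mol, and the methoxy member lies lower.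

At B3LYP-D3(BJ)/def2-TZVP, -14.5 kcal/mol is computed as the reaction energy of the trifluoroacetyl member, -16.5 kcal/mol as that of the methoxy member; the two differ by 2.0 kcal/mol, with the methoxy member the lower.

The difference, the methoxy member's reaction energy less the trifluoroacetyl member's, is itself a reaction energy: that of a formal exchange, the methoxy member's reaction run forwards and the trifluoroacetyl member's run backwards.

Putting B3LYP-D3(BJ)/def2-TZVP in place of B3LYP-D3(BJ)/def2-SVP shifts the trifluoroacetyl member's reaction energy by -2.6 kcal/mol and the methoxy member's by -2.2 kcal/mol; with its sign, the difference is -2.4 kcal/mol before and -2.0 kcal/mol after the change, 0.4 kcal/mol apart.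

In this class, where 160 pairs of 145 reactions are counted, by size, reaction energies shift by 2.4 kcal/mol in the median and differences change by 0.1 kcal/mol; eight in ten differences change by no more than 0.4 kcal/mol; a lower member is named at B3LYP-D3(BJ)/def2-SVP in 60 pairs; at B3LYP-D3(BJ)/def2-TZVP that member stays lower in 51, gives way in none, and the call is too close in 9; this pair was itself counted for the class.

Looking ahead to the next pair of this class, the difference at B3LYP-D3(BJ)/def2-SVP is kept as the estimate at B3LYP-D3(BJ)/def2-TZVP, with 0.4 kcal/mol either way covering eight cases out of ten; the lower member stays the lower in 51 of 60 pairs that can be ranked; single reaction energies are shifted at least twice as much, 2.4 kcal/mol against 0.1 kcal/mol in the median; the counts compare one setting with the other and give no verdict on either level.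

In this pair the difference changes by 0.4 kcal/mol, within the rule's 0.4 kcal/mol; and the methoxy member keeps the lower reaction energy from B3LYP-D3(BJ)/def2-SVP to B3LYP-D3(BJ)/def2-TZVP.

How often such an estimate holds was counted on some computed cases of the class; for further cases it may hold less often.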